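Student: Which groups sit on the reacting atoms of this step, and which bonds differ between its two sides?

Tutor: Start from the drawing: `COC(=O)[c:7]1c(=O)o[cH:3][cH:9][cH:2]1.C/[CH:6]=[CH:1]/CO>>COC(=O)[C@:7]12C(=O)O[C@H:3]([CH:9]=[CH:2]1)[C@@H:6](C)[C@@H:1]2CO`. The step drawn here, read from left to right, is a Diels-Alder reaction of a 2-pyrone with an alkene.

The left side holds two molecules. The pyrone is a ring of six atoms, five carbons and one oxygen, and one of those carbons is a lactone carbonyl carbon. C7 carries a methyl ester group and stands next to that carbonyl carbon. C3 carries one hydrogen and stands next to the ring oxygen. C2 and C9 link these two atoms along the other side of the ring, each with one hydrogen of its own. The alkene is a butenol, a chain of four carbons with a hydroxyl group at one end. Its C6 carries a methyl group and one hydrogen, and its C1 carries a hydroxymethyl group and one hydrogen.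

The right side is one molecule, a bicyclic lactone. Two bonds are new: C7-C1 forms, joining the ester-bearing carbon to the hydroxymethyl-bearing carbon, and C3-C6 forms, joining the carbon on the ring oxygen to the methyl-bearing carbon. No bond breaks in the drawing. C1-C6 drops to a single bond. In the old pyrone ring, C7-C2 and C9-C3 each drop to a single bond, and C2-C9 rises to a double bond. C7 and C3 are now bridgeheads, linked by three bridges: C2-C9, the lactone carbonyl carbon with the ring oxygen, and C1-C6.

All energies are electronic energies in the gas phase; each reaction energy is taken between the separate, relaxed molecules of the two sides; one set of geometries, optimised at B3LYP-D3(BJ)/def2-SVP, serves both levels. At B3LYP-D3(BJ)/def2-SVP this step's reaction energy is -28.7 kcal/mol; at ωB97M-V/def2-TZVP it is -33.8 kcal/mol, a shift of -5.1 kcal/mol. Among the 317 steps counted for this class, shifts run from -6.4 kcal/mol to -4.2 kcal/mol in eight cases of ten, with a median of -5.2 kcal/mol; this step is among those counted and lies inside that span. For a further step of this class, the class's rule gives its reaction energy at ωB97M-V/def2-TZVP as the one at B3LYP-D3(BJ)/def2-SVP less 5.2 kcal/mol, usually to within 1.2 kcal/mol, as far as that span reaches from the median; what the margin covers is the shift's spread among the counted steps, not the error of either level. For this step the rule yields -28.7 kcal/mol less 5.2 kcal/mol, that is -33.9 kcal/mol, against -33.8 kcal/mol at ωB97M-V/def2-TZVP, a gap of 0.1 kcal/mol, inside the margin.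

How often such an estimate holds was counted on some computed cases of the class; for further cases it may hold less often.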